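Read the groups around the reacting atoms in `[CH:9]#[N+:4][O-:7].CO[C:3]1=[CH:2]CCC1=O>>CO[C@:3]12C(=O)CC[C@H:2]1[O:7][N:4]=[CH:9]2`. The three-atom partner, `[CH:9]#[N+:4][O-:7]`, is a nitrile oxide with one hydrogen on its carbon: C9 carries that hydrogen, N4 stands in the middle with a formal plus charge, and O7 is at the end with a formal minus charge. The other partner, `CO[C:3]1=[CH:2]CCC1=O`, is a ketone in a five-membered ring. Its ring double bond runs between C3 and C2. C3 carries a methoxy group and is bonded directly to the ketone carbon; C2 carries one hydrogen and is bonded to a ring methylene. So the two ends of that double bond differ: one end bears an oxygen substituent and lies next to the carbonyl, and the other end carries a hydrogen.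

Now look at which atom goes to which. The drawn product, `CO[C@@:3]12[CH:9]=[N:4][O:7][C@@H:2]1CCC2=O`, ties C9 to C3 and O7 to C2, so the carbon of the three-atom partner goes to the methoxy-bearing carbon, and its oxygen goes to the carbon with the hydrogen. C9-C3 forms and O7-C2 forms in the same step. C3-C2 drops to a single bond, and C9-N4 drops to a double bond. At the saddle point the reacting atoms C9, N4, O7, C2 and C3 form a ring of five atoms. The drawn product holds two rings that share C3-C2: the old carbon ring with its ketone, and a new ring in which O7 stays attached to N4. C3 now has four neighbours: the methoxy oxygen, C2, C9 and the ketone carbon. The ketone and the two ring methylenes are drawn unchanged.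

Each number in a solvent rests on single points at the gas-phase geometries, in electronic energy at B3LYP-D3(BJ)/def2-SVP, and is set against the gas phase; the barrier is counted from the complex of the two partners; up to 0.5 kcal/mol counts as about the same. The calculation gives this addition a barrier of 19.0 kcal/mol in the gas phase. In acetonitrile the conductor-like model lowers the barrier by 0.3 kcal/mol and SMD lowers it by 0.7 kcal/mol: the first counts as about the same as in the gas phase. In toluene the conductor-like model lowers the barrier by 0.1 kcal/mol and SMD lowers it by 0.1 kcal/mol: both count as about the same as in the gas phase. In the conductor-like model the barrier comes out about the same in acetonitrile and in toluene: 0.2 kcal/mol apart. By charge is meant the IAO charge. The labelled atoms are C9, N4 and O7 of the three-atom partner and C3 and C2 of the ring double bond, and at them C9-C3 and O7-C2 form, C3-C2 drops to a single bond and C9-N4 drops to a double bond. The labelled atoms bear 0.26 e less charge, whatever its sign, at the transition state than at the reactant end of the path. Take 100 steps computed alike whose labelled atoms bear over 0.10 e less charge, signs aside, at the transition state: acetonitrile in the conductor-like model lowers the barrier in 31 of them, leaves it about the same in 36 and raises it in 33; this step is among the 36 with about the same barrier; in SMD acetonitrile lowers this step's barrier.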